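Which bonds change between the named atoms in the reaction `C=C[CH2:3][CH2:2][S@:4](C)=[O:7]>>C=C[CH:3]=[CH2:2].C[S:4][OH:7]`?

The step drawn here, read from left to right, is a sulfoxide syn elimination.

The reactant `C=C[CH2:3][CH2:2][S@:4](C)=[O:7]` is a butenyl methyl sulfoxide. C3 is a methylene carbon that carries the vinyl group and H3, and it is bonded to C2, a methylene carbon bonded to sulfur. S4 bears C2, a methyl group and O7, and it is drawn as a stereocentre. H3 passes from C3 to O7: the H3-O7 bond forms and the H3-C3 bond breaks. In the same step the C2-S4 bond breaks and C3-C2 rises to a double bond. The products are butadiene `C=CC=C` and methanesulfenic acid `C[S:4][OH:7]`, in which O7, drawn double-bonded to S4 in the reactant, is drawn single-bonded to S4.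

One level serves throughout, B3LYP-D3(BJ)/def2-SVP, and the energies are electronic; every structure stays as optimised in the gas phase; a solvent model changes the energy alone; the zero of every barrier is the reactant at its lowest located minimum. This step has a barrier of 22.1 kcal/mol in the gas phase and one of 24.2 kcal/mol in a conductor-like polarizable continuum model of acetonitrile; that makes a shift of +2.1 kcal/mol. Among the steps counted for the class, 106 in all, the same change of medium shifts the barrier by +2.0 kcal/mol in the median, and by +0.8 kcal/mol to +3.0 kcal/mol in eight of ten; this step is one of the counted; it lies within that span. If a further step of this class is in question, add 2.0 kcal/mol to its barrier in the gas phase to estimate the one in the conductor-like model of acetonitrile, in most cases within 1.2 kcal/mol, the farthest that the span runs from its median; such a margin leaves the continuum model's own error aside; with 1.2 kcal/mol of margin on 2.0 kcal/mol, eight cases of ten share the sign of the shift, while its size runs from +0.8 kcal/mol to +3.0 kcal/mol. On the present step 22.1 kcal/mol plus 2.0 kcal/mol comes out at 24.1 kcal/mol; the calculation in the conductor-like model of acetonitrile gives 24.2 kcal/mol, so that 0.1 kcal/mol lies between the two, inside the margin; without the 2.0 kcal/mol of the rule the gap is 2.1 kcal/mol.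

How often such an estimate holds was counted on some computed cases of the class; for further cases it may hold less often.

With the geometries unchanged, a better level, ωB97M-V/def2-TZVP, gives this step a gas-phase barrier of 33.6 kcal/mol.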